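We begin at the far end of `C[c:4]1nc(-c2cccc3ccccc23)s[c:3]1[C:2](=[O:1])[N:7]1[CH2:5]CNC[CH2:6]1`, case A. A naphthalene ring system hangs on a thiazole ring, the thiazole holds a methyl group on C4, and the neighbouring ring carbon C3 holds C2. C2 holds O1 and N7, and N7 sits in a piperazine ring between C5 and C6, with a free ring amine at the opposite corner.

Now we walk `COc1cc(N[C@@H](C)CCCN2C(=O)[CH2:11][N:13]([C:8](=[O:9])[CH2:12][NH2:10])[C:14]2(C)C)c2ncccc2c1`, case B, from its far end. A quinoline ring system with a methoxy group holds an amine nitrogen, a branched carbon chain runs from there to a nitrogen of an imidazolidinone ring, and across that ring we arrive at N13, between C11 and C14. N13 holds C8, C8 holds O9 and C12, and C12 ends in the amino group N10.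

The step, each time, is a rotation about the bond from carbon to nitrogen of a tertiary amide.

Both drawings put a carbonyl carbon on a ring nitrogen, with two ring carbons flanking that nitrogen. The differences begin one bond out. In case A, C5 and C6 are methylene carbons of the piperazine; in case B, C11 is a methylene beside the ring carbonyl, while C14 holds two methyl groups. On the carbonyl side, C2 joins an aromatic ring through C3, and C8 joins a methylene, C12.

The origin of both energies and geometries is OrbMol v2, a neural network potential.

We take case A first and read the energy before the geometry.

The scale is gas-phase electronic energy, from the starting form. We climb to a saddle point 9.7 kcal/mol above the start for case A. One starting conformer of each molecule was followed. End minus start of case A comes to 0.2 kcal/mol, and the two count as level. C6 and C5 of case A are alike in the drawing, so any gap between the ends comes from the shape of the rest. C6 and C5 of case A trade places: C6 is on the side of O1 at the start, C5 at the end. The torsion angle O1-C2-N7-C5 of case A goes from about 155° at the start to 61° in the transition state and to about 5° at the end.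

Now we watch the axis itself. C2-N7 of case A moves from 1.37 Å through 1.44 Å at the saddle point to 1.36 Å. The sum of the three bond angles at N7 of case A goes from 357° at the start to about 330° at the transition state and to 357° at the end. At the saddle point C6 and C5 of case A straddle the carbonyl plane and lean toward O1. C2-O1 of case A goes from 1.22 Å at the start to 1.21 Å at the transition state and to 1.22 Å at the end. The group joined through C3-C2 of case A turns as well. At the start the tilt about C3-C2, counted from flat, of case A is about 50°, at the transition state about 0°, at the end about 50°. C2-C3 of case A is 1.49 Å at the start, 1.46 Å in the transition structure and 1.49 Å at the end.

OrbMol v2 mimics ωB97M-V in def2-TZVPD.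

We cross to case B and read it in the same order. We count a climb of 16.6 kcal/mol to the saddle point for case B and 11.0 kcal/mol for the reverse step of case B. The second minimum of case B sits 5.6 kcal/mol above the first. The side of O9 of case B is held by C14 at the start and by C11 at the end. The torsion angle O9-C8-N13-C11 of case B is about -175° at the start, 64° at the saddle point and about 0° at the end. C8-N13 of case B moves from 1.36 Å through 1.45 Å in the transition structure to 1.36 Å. At the start the angle sum at N13 of case B is 360°, at the transition state about 330°, at the end 360°. At the transition state C14 and C11 of case B straddle the carbonyl plane and lean toward O9. C8-O9 of case B reads 1.20 Å at the saddle point, against 1.22 Å at the start and 1.22 Å at the end. C8-C12 of case B turns as well on the way. The torsion angle N13-C8-C12-N10 of case B is about 175° at the start, 177° in the transition state and about -110° at the end.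

Each molecule has one located transition state here, and others may exist.

We set the two climbs side by side on the board.

Case A passes over a barrier 6.9 kcal/mol lower than that of case B.

We keep the whole drawings in view, thiazole and naphthalene on the board beside quinoline and chain.

These molecules differ in more than the groups next to the axis.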